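A ketone carbonyl and a diazo group stand on neighbouring carbons in the reactant of this step: `N#CCC[CH2:8][C:4](=O)[CH:9]=[N+:1]=[N-:3]>>N#CCC[CH2:8][CH:9]=[C:4]=O.[N:1]#[N:3]`. As drawn, from left to right, this step is a Wolff rearrangement.

The left side holds one molecule, a diazo ketone. Its carbonyl carbon C4 carries the oxygen and has two carbon neighbours, C8 and C9. C8 is a methylene carbon, and from it a chain of two further methylene groups runs to a cyano group. C9 bears one hydrogen and the diazo group: it is bonded to N1, which carries the formal positive charge, and N1 is bonded to the terminal N3, which carries the formal negative charge. The right side holds two molecules. One is the ketene `N#CCC[CH2:8][CH:9]=[C:4]=O`, in which C4 has double bonds to the oxygen and to C9, and C9 bears the hydrogen and C8. The other is dinitrogen, `[N:1]#[N:3]`, made up of N1 and N3. C8 passes from C4 to C9: C8-C9 is the new bond, and C8-C4 breaks. C9-N1 breaks as well. C4-C9 rises to a double bond. N1-N3, drawn double on the left, is drawn triple on the right.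

One set of geometries, optimised at B3LYP-D3(BJ)/def2-SVP, serves both levels; the comparison is of electronic energies in the gas phase; reaction energies are differences between the separate, relaxed molecules of the two sides. The reaction energy of this step is -19.6 kcal/mol at B3LYP-D3(BJ)/def2-SVP, -25.5 kcal/mol at B3LYP-D3(BJ)/def2-TZVP; the shift is -5.9 kcal/mol. For this class (110 counted steps), the shift has a median of -5.9 kcal/mol, eight of ten from -6.4 kcal/mol to -5.3 kcal/mol; this step is among those counted and lies inside that span. For a further step of this class, the reaction energy at B3LYP-D3(BJ)/def2-TZVP is estimated as the one at B3LYP-D3(BJ)/def2-SVP less 5.9 kcal/mol; 0.6 kcal/mol is the margin (how far that span reaches from its median); the margin is on the shift between the two levels alone, not on how accurate either level is. On this step -19.6 kcal/mol less 5.9 kcal/mol gives -25.5 kcal/mol, which is the value computed at B3LYP-D3(BJ)/def2-TZVP to the tenth.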